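`C[c:5]1o[c:2](C)[cH:6][cH:7]1.C[C:1](C1CC1)=[S:3]`

Which bonds have to be made here, C5-C1 and C2-S3, and which broken? Read them off the reaction: `C[c:5]1o[c:2](C)[cH:6][cH:7]1.C[C:1](C1CC1)=[S:3]>>C[C@:5]12O[C@:2](C)([CH:6]=[CH:7]1)[S:3][C@@:1]2(C)C1CC1`. The step drawn here, read from left to right, is a hetero-Diels-Alder reaction of a diene with a thiocarbonyl compound.

On the left you have two molecules. What is the diene? It is a furan, a five-membered ring in which the oxygen links C5 and C2, with C7 and C6 completing the ring on the other side. You find a methyl group on C5, another on C2, and one hydrogen each on C7 and C6. And its partner? A thioketone, whose C1 is double-bonded to S3 and carries a methyl group and a cyclopropyl group.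

What stands on the right? One bicyclic molecule. C5-C1 is a new bond and C2-S3 is a new bond, and they close a six-membered ring of C5, C7, C6, C2, S3 and C1, with the oxygen bridging C5 and C2. Which bonds are broken, then? None outright. C1-S3 drops to a single bond, C5-C7 and C6-C2 each drop to a single bond, and C7-C6 rises to a double bond, the one double bond of the product. Across C5-C1, a carbon with a methyl group meets a carbon with a methyl and a cyclopropyl group; across C2-S3, a carbon with a methyl group meets sulfur.

Reaction energies are differences between the separate, relaxed molecules of the two sides; the energies are electronic, in the gas phase; both levels are run on one set of geometries, from B3LYP-D3(BJ)/def2-SVP. From B3LYP/def2-SVP to B3LYP-D3(BJ)/def2-SVP this step's reaction energy goes from 9.3 kcal/mol to -4.0 kcal/mol: the reaction energy shifts by -13.3 kcal/mol; so the reaction energy changes sign with the level. Among the 160 steps counted for this class, shifts run from -14.2 kcal/mol to -7.9 kcal/mol in eight cases of ten, with a median of -11.5 kcal/mol; this step is among those counted and lies inside that span. Given a further step of the class, take 11.5 kcal/mol off its reaction energy at B3LYP/def2-SVP to estimate the one at B3LYP-D3(BJ)/def2-SVP, usually to within 3.6 kcal/mol, as far as that span reaches from the median; the margin tells how well the one level can stand in for the other in this class, not how accurate either is. Worked on this step, 9.3 kcal/mol less 11.5 kcal/mol makes -2.2 kcal/mol, where B3LYP-D3(BJ)/def2-SVP gives -4.0 kcal/mol, 1.8 kcal/mol away, inside the margin; without the median shift the two values lie 13.3 kcal/mol apart.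

How often such an estimate holds was counted on some computed cases of the class; for further cases it may hold less often.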